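Let us begin with what the drawing hands us. In `O=c1o[cH:6][cH:7][cH:8][cH:2]1` the ring has six atoms, and we see C6 bonded to the ring oxygen and C2 bonded to the carbon of the carbonyl group. In `COC[C:5](C)=[CH2:3]` C3 is a bare methylene end, while C5 carries a methyl group and a methoxymethyl group. Written as one step, the reaction is `O=c1o[cH:6][cH:7][cH:8][cH:2]1.COC[C:5](C)=[CH2:3]>>COC[C@@:5]1(C)[C@@H:6]2OC(=O)[C@@H:2]([CH:8]=[CH:7]2)[CH2:3]1`. The step drawn here, read from left to right, is a Diels-Alder reaction of a 2-pyrone with an alkene. Two bonds form, C2-C3 and C6-C5. On the drawing, C3-C5 drops to a single bond and C8-C7 rises to a double bond.

Let us put up on the board what a forecaster expected from the structures alone. The forecaster reasoned that the pyrone ring would have to give up its stabilization. It judged that the alkene would bring no activating group to the reaction. It guessed a figure for the barrier on those two grounds. The forecaster reasoned that the bare methylene end at C3 would bond to C2 with ease. It expected C6-C5 to lag, since C5 would have to become a quaternary centre. The forecaster assumed that the two bond-forming motions would stay coupled, with one stage and no intermediate region. It pictured one bond ahead of the other at the transition state, and it expected that point to sit centrally between the complex and the product.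

Now we walk the path, and we fix our terms as we set off. The level is B3LYP-D3(BJ)/def2-SVP in the gas phase, the energies are given in electronic energy and a barrier is counted from the complex of the two partners, unless something else is named. Bond orders are Wiberg bond orders in the IAO basis.

Where does the transition state lie? 48% of the stretch of the path in which the bonds change lies before the transition state. We stay on the atoms C2, C3, C6 and C5 at that place. At 48% of the stretch of the path in which the bonds change, the electronic energy at B3LYP-D3(BJ)/def2-SVP in the gas phase is 23.1 kcal/mol above the complex of the two partners, with C2-C3 at 2.21 Å (bond order 0.39), C6-C5 at 2.20 Å (0.36). The calculation gives a 25.7 kcal/mol barrier in electronic energy above the complex of the two partners at ωB97M-V/def2-TZVP//B3LYP-D3(BJ)/def2-SVP in the gas phase. Right beside it stands a 23.1 kcal/mol barrier in electronic energy above the complex of the two partners at B3LYP-D3(BJ)/def2-SVP in the gas phase. The blind forecast of 24.0 kcal/mol for the barrier in electronic energy above the complex of the two partners at B3LYP-D3(BJ)/def2-SVP in the gas phase came out 0.9 kcal/mol too high, which counts as a hit.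

How far have the two forming bonds come at this saddle point? The blind forecast that the transition state would be central does not hold: at the transition state the two forming bonds stand, on average, at 39% of their change in bond order; under 40% counts as early and over 60% as late, so it is early; the per cent of the stretch measures something else, the place on the way.

Do C2-C3 and C6-C5 change together, or one after the other? The blind forecast that C2-C3 would change before C6-C5 along the path does not hold: along the path C2-C3 and C6-C5 change together. C2-C3 is half changed at 54% of the stretch of the path in which the bonds change, and C6-C5 is half changed at 55% of that stretch.

Now the shape of the whole passage. The blind forecast that the path would run in one stage holds: along the path the bonds change in one stage.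

We read the pair C2-C3 and C6-C5 once more on the far side of the saddle. At 98% of the stretch of the path in which the bonds change, the electronic energy at B3LYP-D3(BJ)/def2-SVP in the gas phase is 9.9 kcal/mol below the complex of the two partners, with C2-C3 at 1.71 Å (bond order 0.90), C6-C5 at 1.68 Å (0.89).

The point at 98% of that stretch is not the path's end: its energy stands 8.6 kcal/mol above the minimum at the product end of the path. The step has a reaction energy that comes to -18.5 kcal/mol in electronic energy between the minima at the two ends of the path at B3LYP-D3(BJ)/def2-SVP in the gas phase. With the geometries unchanged, a better level, ωB97M-V/def2-TZVP, gives this step a reaction energy of -25.5 kcal/mol.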